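How close can somebody get to the barrier and the transition state of this step from the structures alone?

Let us start with what the forecaster could see, and what it could not. It had the structures, the bonds that change, the level, the medium and the question, and it saw no number of the calculation: no energy, no length, no charge. The reaction in front of it was `C[S:8]C.N#Cc1ccc([C:9](=[O:6])[O:3][OH:4])cc1>>C[S:8](C)=[O:4].N#Cc1ccc([C:9]([OH:6])=[O:3])cc1`. As drawn, from left to right, this step is an oxidation of a sulfide or thiophene at sulfur by a peracid. Partner A is `C[S:8]C`, which bears S8, and partner B is `N#Cc1ccc([C:9](=[O:6])[O:3][OH:4])cc1`, which bears H4, O3, O4, O6 and C9.

You can read a good deal off that drawing yourself. In partner A, S8 carries two methyl groups. In partner B, C9 stands on the benzene ring, para to the cyano group, with O6 drawn double to it and O3 drawn single. O3 is joined to O4, and O4 carries H4. On the right of the arrow, O4 sits on S8 and the former H4 sits on O6. So two bonds form, S8-O4 and H4-O6, and two break, O4-H4 and O4-O3. Around C9, O3-C9 rises to a double bond and C9-O6 drops to a single bond.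

Now follow the forecaster's thinking. The forecaster reasoned that the lone pair on S8 should be readily available for attack on O4. It expected the weak O4-O3 bond to stretch as that attack came in. The forecaster reasoned that H4 would stay on O4 until the peroxide bond ruptured. It argued that the cyano group should ease the departure of the leaving fragment by drawing electron density through the ring. It expected the step to be strongly exothermic since the S8-O4 bond should be much stronger than the O4-O3 bond. The forecaster concluded that all of this would hold the barrier down, and it put a figure on that barrier. For the geometry, it expected a clearly stretched O4-O3 bond and an O4-H4 bond only slightly elongated. The forecaster concluded that the transition state should be early since the product side should lie much lower in energy and the proton should not yet have moved.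

Now to the calculation, starting with the height of the climb. Unless something else is named, an energy here is an electronic energy at ωB97M-V/def2-TZVP on geometries from B3LYP-D3(BJ)/def2-SVP in the gas phase, and a barrier is counted from the complex of the two partners. In the calculation, the barrier in electronic energy above the complex of the two partners in the gas phase, always with the saddle point and the minima on both sides as optimised at B3LYP-D3(BJ)/def2-SVP, comes to 10.7 kcal/mol at B3LYP-D3(BJ)/def2-SVP, 8.7 kcal/mol at B3LYP/6-31G(d), 21.7 kcal/mol at M06-2X/6-31G(d), 14.8 kcal/mol at ωB97X-D/6-311+G(d,p) and 17.3 kcal/mol at ωB97M-V/def2-TZVP. The blind forecast of 11.0 kcal/mol for the barrier in electronic energy above the complex of the two partners at ωB97M-V/def2-TZVP//B3LYP-D3(BJ)/def2-SVP in the gas phase lies 6.3 kcal/mol under the calculated value. Over the whole step, the calculation places a -56.0 kcal/mol reaction energy in electronic energy between the minima at the two ends of the path at ωB97M-V/def2-TZVP//B3LYP-D3(BJ)/def2-SVP in the gas phase.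

What does the climb cost each partner? The electronic distortion energy of partner B at B3LYP-D3(BJ)/def2-SVP in the gas phase, 22.9 kcal/mol, is larger than that of partner A, 0.5 kcal/mol. Next comes an electronic interaction energy of -21.8 kcal/mol between the two distorted partners at the transition state at B3LYP-D3(BJ)/def2-SVP in the gas phase.

Which way does charge move? The frontier orbitals come in here: the gap from the HOMO of partner A to the LUMO of partner B at B3LYP-D3(BJ)/def2-SVP, 3.0 eV, is smaller than the gap from the HOMO of partner B to the LUMO of partner A at B3LYP-D3(BJ)/def2-SVP, 9.2 eV. Before any charge is quoted, one definition: the bond orders are of Wiberg's kind, in the IAO basis and the charges are IAO charges, at B3LYP-D3(BJ)/def2-SVP. Partner A has given up 0.42 e of charge at the transition state, and partner B has taken up 0.42 e of charge at the transition state. On the sulfur itself, the computed structures have 0.13 e on S8 at the reactant end of the path and 0.41 e on S8 at the transition state.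

Now the geometry, one bond at a time, and let us take the peroxide link. The optimised structures have O4-O3 measuring 1.42 Å at the reactant end of the path and O4-O3 measuring 1.79 Å at the transition state. The forecast of 1.88 Å for O4-O3 is 0.09 Å longer than the calculated value and counts as a hit. Turn to the bond that holds the proton, where the path shows O4-H4 measuring 1.00 Å at the reactant end of the path and O4-H4 measuring 1.00 Å at the transition state. The forecast of 1.02 Å for O4-H4 is 0.02 Å longer than the calculated value and counts as a hit. The two bonds that form stand at S8-O4 measuring 2.19 Å and H4-O6 measuring 1.72 Å. For comparison, the path finishes on S8-O4 measuring 1.54 Å at the product end of the path and H4-O6 measuring 1.02 Å.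

Lengths tell you only part of it, so look at the bond orders too. The bond order of O4-H4 at the transition state, 0.74, is larger than that of O4-O3, 0.53, and the bond order of S8-O4 at the transition state, 0.42, is larger than that of H4-O6, 0.12.

How far has each bond come on its way? O4-O3 has covered 45% of the way to its product bond order at the transition state, and S8-O4 has covered 35% of the way to its product bond order. For the two bonds to the proton, H4-O6 has covered 14% of the way to its product bond order, and O4-H4 has covered 2% of the way to its product bond order. The path runs in one stage, with a synchronicity of 0.55 at the transition state. The four forming and breaking bonds have made 24% of their change in bond order on average at the transition state. The blind forecast that the transition state would be early holds: this is an early transition state.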